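`N#Cc1cccc([C:8]#[N+:9][O-:1])c1.CO[C:4]#[C:2]C`

Two bonds have to be made, C8-C4 and O1-C2, and we write them into the step on the board: `N#Cc1cccc([C:8]#[N+:9][O-:1])c1.CO[C:4]#[C:2]C>>CO[c:4]1[c:8](-c2cccc(C#N)c2)[n:9][o:1][c:2]1C`. As drawn, nothing has to be broken: every pair of atoms bonded on the left is still bonded on the right. Let us walk round the atoms. On the left, C8 carries the benzene ring with its cyano group and is joined by a triple bond to N9, which bears a formal positive charge, and N9 is joined to O1, which bears a formal negative charge. In the other molecule, C4 carries the methoxy group, C2 carries the methyl group, and a triple bond joins the two. On the right, C4, C8, N9, O1 and C2 stand in one five-membered ring, with the methoxy group on C4, the methyl group on C2 and the benzene ring on C8.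

The step drawn here, read from left to right, is a 1,3-dipolar cycloaddition of a nitrile oxide to an alkyne.

At the saddle point between the two sides, the reacting atoms form a ring of five atoms. We have that saddle point and the minima on both sides as structures optimised at B3LYP-D3(BJ)/def2-SVP. How high is the barrier at that level, and what is the energy of the whole step? What do other levels give on those structures, and by how much does each barrier differ from the one we start with?

What follows is electronic energy at B3LYP-D3(BJ)/def2-SVP in the gas phase, with each barrier counted from the separated molecules, wherever nothing else is named. From the optimised structures the calculation gives a barrier of 10.3 kcal/mol at B3LYP-D3(BJ)/def2-SVP in the gas phase, in electronic energy, above the separated molecules. For the whole step it finds a reaction energy of -86.4 kcal/mol at B3LYP-D3(BJ)/def2-SVP in the gas phase, in electronic energy, between the separate, relaxed molecules of the two sides.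

Now we hold the structures fixed and take single points, one level at a time, starting with M06-2X/6-311+G(d,p). The single points on the saddle point and the minima yield a barrier of 16.4 kcal/mol at M06-2X/6-311+G(d,p)//B3LYP-D3(BJ)/def2-SVP in the gas phase, in electronic energy, above the separated molecules. The whole step comes to a reaction energy of -86.8 kcal/mol at M06-2X/6-311+G(d,p)//B3LYP-D3(BJ)/def2-SVP in the gas phase, in electronic energy, between the separate, relaxed molecules of the two sides. How far does that barrier lie from the one we started with? Set against B3LYP-D3(BJ)/def2-SVP, M06-2X/6-311+G(d,p)//B3LYP-D3(BJ)/def2-SVP raises the barrier, counted from the separated molecules, by 6.1 kcal/mol; both barriers are in electronic energy in the gas phase.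

We turn to the next round of single points on the optimised structures. Here the calculation returns a barrier of 15.0 kcal/mol at ωB97M-V/def2-TZVP//B3LYP-D3(BJ)/def2-SVP in the gas phase, in electronic energy, above the separated molecules. The whole step comes out with a reaction energy of -90.8 kcal/mol at ωB97M-V/def2-TZVP//B3LYP-D3(BJ)/def2-SVP in the gas phase, in electronic energy, between the separate, relaxed molecules of the two sides. And the distance from our starting barrier? Set against B3LYP-D3(BJ)/def2-SVP, ωB97M-V/def2-TZVP//B3LYP-D3(BJ)/def2-SVP raises the barrier, counted from the separated molecules, by 4.7 kcal/mol; both barriers are in electronic energy in the gas phase.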